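`COC(=O)c1cccc([C:4]#[N+:5][S-:8])c1.C[CH:3]=[CH2:6]`

Exam question: trace this step from the reactant end to the product end and state where its transition state lies.

Two bonds have to be made, C4-C6 and S8-C3, in `COC(=O)c1cccc([C:4]#[N+:5][S-:8])c1.C[CH:3]=[CH2:6]>>COC(=O)c1cccc([C:4]2=[N:5][S:8][C@H:3](C)[CH2:6]2)c1`. C6-C3 drops to a single bond. C4-N5 is drawn triple on the left and double on the right.

As drawn, from left to right, this step is a 1,3-dipolar cycloaddition of a nitrile sulfide to an alkene.

Now the partners, atom by atom. In `COC(=O)c1cccc([C:4]#[N+:5][S-:8])c1` the chain runs from C4 through N5 to S8. C4 is bonded to the benzene ring, which carries the ester group as well. N5 bears the formal positive charge and S8 the formal negative charge, and S8 is the terminal atom of the chain. In `[CH2:6]=[CH:3]C` the double bond joins C3, which carries the methyl group and one hydrogen, to C6, the methylene end. The drawing therefore joins the two ends of the chain to the two ends of the double bond: C4 goes to the methylene end C6, and S8 goes to C3, the carbon with the methyl group. The product drawn as `COC(=O)c1cccc([C:4]2=[N:5][S:8][C@H:3](C)[CH2:6]2)c1` holds a five-membered ring with one nitrogen and one sulfur in it, and it carries no formal charges. C3 now bears S8, C6, the methyl group and one hydrogen.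

Now the path itself. Unless something else is named, an energy here is an electronic energy at B3LYP-D3(BJ)/def2-SVP in the gas phase, and a barrier is counted from the complex of the two partners. The bond orders are of Wiberg's kind, in the IAO basis. Along the path the bonds change in one stage.

Where does the transition state lie? The transition state comes at 35% of the stretch of the path in which the bonds change. Judged by how far the bond changes have come, the transition state is early. The atoms to look at there are C4 with C6 and S8 with C3. At 35% of the stretch of the path in which the bonds change the electronic energy at B3LYP-D3(BJ)/def2-SVP in the gas phase is 11.3 kcal/mol above the complex of the two partners, with C4-C6 at 2.25 Å (bond order 0.28), S8-C3 at 2.81 Å (0.23).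

How high is the barrier? The calculation gives a barrier of 11.3 kcal/mol in electronic energy above the complex of the two partners at B3LYP-D3(BJ)/def2-SVP in the gas phase. Beside it stands a barrier of 14.4 kcal/mol in electronic energy above the complex of the two partners at ωB97M-V/def2-TZVP//B3LYP-D3(BJ)/def2-SVP in the gas phase.

How do C4-C6 and S8-C3 stand beyond the transition state? At 74% of the stretch of the path in which the bonds change the electronic energy at B3LYP-D3(BJ)/def2-SVP in the gas phase is 11.0 kcal/mol below the complex of the two partners, with C4-C6 at 1.68 Å (bond order 0.88), S8-C3 at 2.45 Å (0.71).

The point at 74% of that stretch is not the path's end: its energy stands 28.1 kcal/mol above the minimum at the product end of the path. The step has a -39.1 kcal/mol reaction energy in electronic energy between the minima at the two ends of the path at B3LYP-D3(BJ)/def2-SVP in the gas phase. B3LYP-D3(BJ)/def2-SVP puts this step's reaction energy too high: on the same geometries ωB97M-V/def2-TZVP gives -48.1 kcal/mol.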